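How do I read the barrier of this step, and what do I allow for on a next step of its kind?

Look at the drawing, `C[C:8]1(C)[CH:4]=[CH:9][C:6](c2ccncc2)=[CH:3][S:2]1>>C[C:8](C)=[CH:4]/[CH:9]=[C:6](/c1ccncc1)[CH:3]=[S:2]`: two methyl groups sit on C8, next to S2, and a pyridine ring, joined through the carbon opposite its nitrogen, sits on C6, with C3 between C6 and S2.

The step drawn here, read from left to right, is a six-electron ring opening of a 2H-thiopyran, in which the bond from sulfur to the saturated ring carbon breaks, to an open-chain thiocarbonyl compound with a cis middle double bond.

The ring of the reactant has six atoms, S2, C3, C6, C9, C4 and C8, and its two double bonds are C4-C9 and C6-C3. C8 carries no hydrogen, while C3, C9 and C4 carry one each. S2-C8 breaks. S2-C3 rises to a double bond, which makes S2 the terminal atom of a thiocarbonyl group on C3. C8-C4 rises to a double bond, and C8 becomes a dimethyl-bearing alkene end. C9-C6 rises to a double bond, the middle one of the chain, and it bears the pyridine ring at C6. C4-C9 and C6-C3 each drop to a single bond.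

Gas phase, electronic energies, barriers from the reactant at its lowest located minimum; the geometries come from B3LYP-D3(BJ)/def2-SVP.

The barrier of this step: 23.7 kcal/mol at B3LYP-D3(BJ)/def2-SVP; 24.1 kcal/mol at B3LYP-D3(BJ)/def2-TZVP; the move, +0.4 kcal/mol.

In its class 290 steps are computed alike, median move +0.3 kcal/mol; the middle eight tenths reach from +0.1 kcal/mol to +0.7 kcal/mol: this step lies inside that span.

Little comes from the class's median move, +0.3 kcal/mol, so look to the allowance; for a next step of this class computed alike, add the class's median to its barrier at B3LYP-D3(BJ)/def2-SVP and allow 0.4 kcal/mol either way for the barrier at B3LYP-D3(BJ)/def2-TZVP: in eight of ten cases or more a counted step stayed within the allowance.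

By themselves this step's two barriers differ by 0.4 kcal/mol; the class's median added gives a sum of 24.0 kcal/mol, 0.1 kcal/mol away: within the allowance.

This step belongs to the 290 steps counted. This step's barrier is better taken from ωB97M-V/def2-TZVP, which on the same geometries gives 31.8 kcal/mol.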